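Look at the board with me: `C(/C=C\CCOS(=O)(=O)O)/C=C\C[CH:9]=[CH2:8].c1cc([C:4]#[N+:2][O-:1])ccc1F>>c1c(ccc([C:4]2=[N:2][O:1][C@@H:9](C/C=C\C/C=C\CCOS(=O)(O)=O)[CH2:8]2)c1)F`. The forecaster reasoned that only the terminal vinyl group of the substrate would react. It expected the two internal cis double bonds and the sulfate end to stand by as spectators. The forecaster was shown the structures, the changing bonds, the method and the questions, but no number.

Read left to right, the step is a cycloaddition of a nitrile oxide to a terminal alkene. What can you read off the drawing yourself? The substrate ends in a vinyl group, with C9 double-bonded to the terminal carbon C8. In the fluorophenyl nitrile oxide, C4 carries the aryl ring and is triple-bonded to N2, and N2 is bonded to O1. In the product, C8-C4 and C9-O1 are new bonds, C8-C9 is a single bond and C4-N2 is a double bond. The atoms C9, C8, C4, N2 and O1 now make up one ring, with the aryl ring on C4 and the long chain on C9.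

How high should the barrier be? The forecaster argued that the nitrile oxide must bend from linear, and it expected that distortion to carry most of the barrier. It reasoned that the para fluorine would do little to the ring's electronics because its inductive withdrawal and its donation would nearly cancel. The forecaster assumed that the alkene would offer no strong orbital help, though the alkyl group should make it slightly more reactive than ethylene. The forecaster pictured the flexible chain and the acidic sulfate hydroxyl folding back onto the dipole, and it reasoned that such contact would lower the barrier.

And the geometry? The forecaster expected an early transition state with C8-C4 forming ahead of C9-O1. It reasoned that C9-O1 would be noticeably longer than C8-C4 at that transition state.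

Now turn to the calculation. Both energies and geometries were taken from a neural network potential named OrbMol v2. The potential was trained to match ωB97M-V/def2-TZVPD. A small network trained on like steps at the potential's target DFT level corrected both geometries and energies. Numbers mean gas-phase electronic energy, counted from the isolated molecules.

So how high is it? The calculation yields an activation barrier of 10.3 kcal/mol, and the blind guess of 10.5 kcal/mol for the barrier was 0.2 kcal/mol too high. Set the two sides of the drawing against each other and you get a -53.1 kcal/mol reaction energy, between the separated, relaxed molecules of both sides. The barrier comes from one initial conformer.

What do the new bonds look like in the product? There you read C8-C4 at 1.51 Å in the path's last minimum and C9-O1 at 1.44 Å at the product end of the path.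

Now look at the transition state. The charges and the Wiberg bond orders come from GFN2-xTB. The two new bonds appear there as C8-C4 with a bond order of 0.27 at the transition state and C9-O1 with a bond order of 0.19. Among the bonds present in the reactants you find C8-C9 with a bond order of 1.68, C4-N2 with a bond order of 2.06 and N2-O1 with a bond order of 1.38.

Where does the charge go? The substrate has given up electron density at the transition state, and the fluorophenyl nitrile oxide has taken up electron density at the saddle point.

What remains is the pair of lengths. The transition state shows C8-C4 of length 2.18 Å in the transition state, and the forecast of 2.26 Å for C8-C4 came out 0.08 Å too long. Then you have C9-O1 at 2.27 Å at the saddle, and the forecast of 2.42 Å for C9-O1 came out 0.15 Å too long.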